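The question is which bonds change in `FC(F)(F)[C:7]([C@@H:5](c1ccccc1)[CH2:1][CH:3]=[CH2:6])=[CH2:8]>>FC(F)(F)/[C:7](=[CH:5]\c1ccccc1)[CH2:8][CH2:6][CH:3]=[CH2:1]` and how high the barrier of this step is.

C5 carries a phenyl ring and one hydrogen, and it is a stereocentre as drawn. On one side of it stands C7, which bears the trifluoromethyl group and is joined by a double bond to the methylene end C8. On the other side stands the methylene carbon C1, which is bonded to C3, and C3 is joined by a double bond to the methylene end C6. Read along the chain, the six carbons run C8, C7, C5, C1, C3, C6: a double bond at each end, and the single bond C1-C5 in the middle.

The product shows what has to change. C8 and C6, the two methylene ends of the reactant, are now bonded to each other, so C6-C8 forms. C5 and C1 are no longer bonded, so C1-C5 breaks. C3-C1 rises to a double bond, and C1 becomes the methylene end of the product's terminal double bond. C5-C7 rises to a double bond as well, and C5 is no longer a stereocentre. C6-C3 drops to a single bond, and C7-C8 drops to a single bond. The phenyl ring and the trifluoromethyl group stay on the carbons that carry them in the reactant, and no hydrogen moves. The chain stays open, and the phenyl ring is the only ring in either drawn structure. At the saddle point the reacting atoms form a ring of six atoms, in the shape of a boat.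

Each number in a solvent rests on single points at the gas-phase geometries, in electronic energy at B3LYP-D3(BJ)/def2-SVP, and is set against the gas phase; the barrier is counted from the minimum at the reactant end of the path; up to 0.5 kcal/mol counts as about the same. For the path through this saddle point, the calculation finds a barrier of 34.8 kcal/mol in the gas phase. With the conductor-like model, acetonitrile lowers the barrier by 0.3 kcal/mol; toluene lowers it by 0.1 kcal/mol: both count as about the same as in the gas phase. With SMD, acetonitrile lowers the barrier by 0.7 kcal/mol; toluene lowers it by 0.6 kcal/mol. The conductor-like model and SMD lie within 0.5 kcal/mol of each other in the barrier, for each solvent. The charges are IAO charges. The labelled atoms are the six chain carbons as drawn, namely C5 with its phenyl ring, C7 with its trifluoromethyl group, the methylene carbon C1, the alkene carbon C3 and the methylene ends C6 and C8; at them C6-C8 forms, C1-C5 breaks, C3-C1 rises to a double bond, C5-C7 rises to a double bond, C6-C3 drops to a single bond and C7-C8 drops to a single bond. Signs aside, the labelled atoms bear about as much charge at the transition state as at the reactant end of the path. Take 100 steps computed alike whose labelled atoms bear about as much charge, signs aside, at the transition state: acetonitrile in the conductor-like model lowers the barrier in 51 of them, leaves it about the same in 33 and raises it in 16; this step is among the 33 with about the same barrier; in SMD acetonitrile lowers this step's barrier. With the geometries unchanged, a better level, ωB97M-V/def2-TZVP, gives this step a gas-phase barrier of 43.3 kcal/mol.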